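`O=[c:5]1[o:6][c:3](-c2cccc(Cl)c2)[n:7][s:9]1`

What is actually drawn? A five-membered ring of C5, O6, C3, N7 and S9; C5 carries an exocyclic carbonyl oxygen and stands between O6 and S9, and C3 carries a meta-chlorophenyl ring and stands between O6 and N7. The step as drawn is `O=[c:5]1[o:6][c:3](-c2cccc(Cl)c2)[n:7][s:9]1>>O=[C:5]=[O:6].Clc1cccc([C:3]#[N+:7][S-:9])c1`. The step drawn here, read from left to right, is a loss of carbon dioxide from a 1,3,4-oxathiazol-2-one to a nitrile sulfide. What must change? Two ring bonds must go: C3-O6 breaks and S9-C5 breaks. C5 and O6 leave with the carbonyl oxygen as carbon dioxide, and C3, N7 and S9 stay on the aryl ring as the nitrile sulfide.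

What could be foreseen from that alone? The forecaster reasoned that breaking both bonds would cost a great deal. It reasoned that the multiple bonds forming in the fragments would pay that back in part. The forecaster judged that the chlorine would leave the estimate unchanged. The forecaster reasoned that carbon dioxide would be very stable and that the nitrile sulfide would be costly to form. It expected the step to cost energy overall.

Before any number is trusted, which energy is meant, and counted from where? Barriers are counted from the reactant at its lowest located minimum; unless something else is named they are given in electronic energy, in the gas phase, at ωB97M-V/def2-TZVP//B3LYP-D3(BJ)/def2-SVP.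

How high, then, is the saddle point? The calculation gives a 42.5 kcal/mol barrier in electronic energy above the reactant at its lowest located minimum at ωB97M-V/def2-TZVP//B3LYP-D3(BJ)/def2-SVP in the gas phase. The blind forecast of 32.0 kcal/mol for the barrier in electronic energy above the reactant at its lowest located minimum at ωB97M-V/def2-TZVP//B3LYP-D3(BJ)/def2-SVP in the gas phase lies 10.5 kcal/mol under the calculated value.

Is that figure still the answer once vibrations enter? Zero-point energy brings a 40.4 kcal/mol barrier in electronic energy with zero-point energy above the reactant at its lowest located minimum at ωB97M-V/def2-TZVP//B3LYP-D3(BJ)/def2-SVP in the gas phase. Enthalpy comes out as a 41.0 kcal/mol barrier in enthalpy above the reactant at its lowest located minimum at ωB97M-V/def2-TZVP//B3LYP-D3(BJ)/def2-SVP in the gas phase. The free energy stands at a 39.2 kcal/mol barrier in free energy (harmonic, 1 atm) above the reactant at its lowest located minimum at ωB97M-V/def2-TZVP//B3LYP-D3(BJ)/def2-SVP in the gas phase.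

Does the reference state matter? A standard state is the reference pressure or concentration that a free energy assumes for every species, and for dissolved species it is unit molar concentration. On that reference the calculation has a 39.2 kcal/mol barrier in free energy (harmonic, 1 M) above the reactant at its lowest located minimum at ωB97M-V/def2-TZVP//B3LYP-D3(BJ)/def2-SVP in the gas phase.

What of the low modes? Their treatment after Grimme yields a 39.6 kcal/mol barrier in free energy (low modes after Grimme, 1 atm) above the reactant at its lowest located minimum at ωB97M-V/def2-TZVP//B3LYP-D3(BJ)/def2-SVP in the gas phase. The molar reference then has a 39.6 kcal/mol barrier in free energy (low modes after Grimme, 1 M) above the reactant at its lowest located minimum at ωB97M-V/def2-TZVP//B3LYP-D3(BJ)/def2-SVP in the gas phase.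

And the zero? The minimum at the reactant end of the path is a starting point of its own, and from it the count is a 42.5 kcal/mol barrier in electronic energy above the minimum at the reactant end of the path at ωB97M-V/def2-TZVP//B3LYP-D3(BJ)/def2-SVP in the gas phase.

Where does the step lead? The step shows a 17.9 kcal/mol reaction energy in electronic energy between the minima at the two ends of the path at ωB97M-V/def2-TZVP//B3LYP-D3(BJ)/def2-SVP in the gas phase. The step also shows an 8.7 kcal/mol reaction energy in electronic energy between the minima at the two ends of the path at B3LYP-D3(BJ)/def2-SVP in the gas phase. The step ends on a 22.4 kcal/mol reaction energy in electronic energy between the separate, relaxed molecules of the two sides at ωB97M-V/def2-TZVP//B3LYP-D3(BJ)/def2-SVP in the gas phase. The blind forecast of 8.0 kcal/mol for the reaction energy in electronic energy between the separate, relaxed molecules of the two sides at ωB97M-V/def2-TZVP//B3LYP-D3(BJ)/def2-SVP in the gas phase lies 14.4 kcal/mol under the calculated value.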